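`Clc1ccc(/[CH:6]=[S+:3]/[O-:7])cc1.FC(F)(F)[C:2]#[CH:5]>>FC(F)(F)[C:2]1=[CH:5][C@H:6](c2ccc(Cl)cc2)[S:3][O:7]1`

`Clc1ccc(/[CH:6]=[S+:3]/[O-:7])cc1.COC[C:2]#[CH:5]>>COC[C:2]1=[CH:5][C@@H:6](c2ccc(Cl)cc2)[S:3][O:7]1`

The two reactions shown share their class: either one, taken from left to right as drawn, is a 1,3-dipolar cycloaddition of a sulfine (a thiocarbonyl oxide) to an alkyne.

The single change between the two structures is the group on C2: a trifluoromethyl group in the trifluoromethyl member, a methoxymethyl group in the methoxymethyl member. On the left-hand side of each reaction stand two molecules. One is the sulfine, the same in both members: C6 carries a hydrogen and a chlorophenyl ring and is double-bonded to S3, and S3 is bonded to O7, with a formal positive charge on S3 and a formal negative charge on O7. The other is a terminal alkyne, with the triple bond C5-C2, a hydrogen on C5 and the varied group on C2. On the right-hand side stands one molecule with no formal charges, built around a five-membered ring of C2, C5, C6, S3 and O7. It has two bonds that the left-hand side lacks: C6-C5 and O7-C2. C6-S3 drops to a single bond, and C5-C2, a triple bond on the left, is a double bond in the ring. The varied group is bonded directly to C2 on both sides, and C2 is an atom whose bonds change: on the left the group stands on an alkyne carbon, on the right on the ring carbon that is bonded to O7 and double-bonded to C5.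

Lower means more negative or less positive, and a lower member is named only where the two differ by more than 1.0 kcal/mol; for both members the reaction energy is taken between the separate, relaxed molecules of the two sides, right-hand side less left-hand side; neither the kind of energy nor the medium changes: each number is an electronic reaction energy in the gas phase; the structures of reactants and products were optimised once, at B3LYP-D3(BJ)/def2-SVP, and both levels use them. At B3LYP-D3(BJ)/def2-SVP the reaction energy of the trifluoromethyl member is -65.6 kcal/mol and that of the methoxymethyl member -64.5 kcal/mol, so that the trifluoromethyl member lies 1.1 kcal/mol lower. The trifluoromethyl member has a reaction energy of -47.5 kcal/mol at B3LYP-D3(BJ)/def2-TZVP, the methoxymethyl member one of -46.1 kcal/mol; the two differ by 1.4 kcal/mol, with the trifluoromethyl member the lower. On paper, the methoxymethyl member's reaction forwards and the trifluoromethyl member's backwards add up to an exchange, whose energy is the methoxymethyl member's reaction energy less the trifluoromethyl member's. The trifluoromethyl member's reaction energy shifts by +18.1 kcal/mol between B3LYP-D3(BJ)/def2-SVP and B3LYP-D3(BJ)/def2-TZVP; the methoxymethyl member's shifts by +18.4 kcal/mol: the difference goes from +1.1 kcal/mol to +1.4 kcal/mol, a change of 0.3 kcal/mol. From 461 reactions of this class 566 pairs were formed and counted: this change of level shifts a reaction energy by 18.9 kcal/mol and the difference within a pair by 0.6 kcal/mol, median sizes; in eight pairs out of ten the difference changes by at most 1.3 kcal/mol; 435 pairs can be ranked at B3LYP-D3(BJ)/def2-SVP, and at B3LYP-D3(BJ)/def2-TZVP the ranking is unchanged in 389, reversed in none and lost, as too close, in 46; this pair is part of that count. In the case of one more pair from this class, no correction is applied: the difference at B3LYP-D3(BJ)/def2-SVP is taken over at B3LYP-D3(BJ)/def2-TZVP, and eight times out of ten that misses by 1.3 kcal/mol or less; the lower member stays the lower in 389 of 435 pairs that can be ranked; one reaction energy alone shifts by 18.9 kcal/mol in the median, at least double the 0.6 kcal/mol of a difference; the counts compare one setting with the other and give no verdict on either level. This pair's own difference changes by 0.3 kcal/mol between the two settings, within the rule's 1.3 kcal/mol; the trifluoromethyl member stays the lower member, at B3LYP-D3(BJ)/def2-SVP and at B3LYP-D3(BJ)/def2-TZVP.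

How often such an estimate holds was counted on some computed cases of the class; for further cases it may hold less often.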